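Let us start at the reactant end of the path, with the two molecules still whole. One is `CN(C)C(=O)[CH:1]=[N+:2]=[N-:3]`: a dimethylamide group on the carbonyl carbon, then C1 with its hydrogen, then N2 and N3 in a row, N2 drawn with a positive formal charge and N3 with a negative one. The other is `C1[CH:8]=[CH:5]1`, a ring of three carbons in which C8 and C5 share the double bond and the remaining carbon is a methylene.

Now look at the product, `CN(C)C(=O)[C@@H:1]1[N:2]=[N:3][C@H:5]2C[C@@H:8]12`. What has to happen to get there? C1-C8 forms, and N3-C5 forms. That closes a new ring out of C1, N2, N3, C5 and C8. The double bond C1-N2 drops to a single bond, and C8-C5 drops to a single bond as well, though the small carbon ring itself stays intact and ends up fused to the new one. At the transition state the reacting atoms make a ring of five atoms, and the amide carbonyl group is s-cis to the reacting C1-N2 double bond.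

So you have three questions to carry along the path. Where does the transition state lie? How high is it? And how do the two new bonds stand relative to each other when you get there?

Two conventions, then we walk. On the bonds, by bond order is meant the Wiberg bond order in the IAO basis, by charge the IAO charge. On the numbers, energies are given in electronic energy at B3LYP-D3(BJ)/def2-SVP in the gas phase, unless something else is named, and a barrier is counted from the complex of the two partners.

Stop on the way up and look at the two gaps, the one from C1 to C8 and the one from N3 to C5. 26% into the stretch of the path in which the bonds change, the electronic energy at B3LYP-D3(BJ)/def2-SVP in the gas phase stands at 13.9 kcal/mol above the complex of the two partners; C1-C8 is 2.34 Å long (bond order 0.22), N3-C5 is 2.39 Å long (0.19).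

Where is the top from here? In the calculation, the transition state comes at 32% of the stretch of the path in which the bonds change. What kind of saddle point is that? Judged by how far the bond changes have come, the transition state is early. And the two new bonds there? C1-C8 and N3-C5 are about equally far along at the transition state. You may also ask whether the path has any pause in it, and the computed profile says that along the path the bonds change in one stage.

How high is the top? The saddle point stands at a barrier of 14.5 kcal/mol in electronic energy above the complex of the two partners at B3LYP-D3(BJ)/def2-SVP in the gas phase. A second energy on the same geometry yields a barrier of 16.7 kcal/mol in electronic energy above the complex of the two partners at ωB97M-V/def2-TZVP//B3LYP-D3(BJ)/def2-SVP in the gas phase.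

Now go over the top and keep your eye on the same two distances. You can mark where each one passes its midpoint: C1-C8 is half changed at 45% of the stretch of the path in which the bonds change, and N3-C5 is half changed at 51% of that stretch.

Finally walk on to the product end, where the new ring is drawn closed, and read off the same two bonds and the energy once again. 96% into the stretch of the path in which the bonds change, the electronic energy at B3LYP-D3(BJ)/def2-SVP in the gas phase stands at 37.8 kcal/mol below the complex of the two partners; C1-C8 is 1.56 Å long (bond order 0.97), N3-C5 is 1.62 Å long (0.92).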